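The groups at the reacting atoms can be read straight from the drawing, `C/[N:3]=[N+:8](\C)[N-:1]C(=O)C(F)(F)F.C[Se][CH:4]=[CH2:7]>>C[Se][C@H:4]1[N:3](C)[N:8](C)[N:1](C(=O)C(F)(F)F)[CH2:7]1`. In the three-nitrogen molecule, N3 carries a methyl group, and its neighbour N8, the central atom of the chain, carries a second methyl group and the formal positive charge. At the other end of the chain, N1 carries the formal negative charge and a trifluoroacetyl group, bonded through its carbonyl carbon. The alkene is methyl vinyl selenide: C4 carries one hydrogen and a methylseleno group, bonded through selenium, and C7 is a methylene end with two hydrogens. The step drawn here, read from left to right, is a 1,3-dipolar cycloaddition of an azimine to an alkene. The chain is drawn with a double bond between N3 and N8 and a single bond between N8 and N1, and the two ends that react are N3 and N1. Two bonds form: N3-C4 links the methyl-bearing end to the selenium-bearing carbon, and N1-C7 links the acylated end to the methylene carbon. N3-N8 drops to a single bond, and C4-C7 drops to a single bond. The product holds a new five-membered ring of three nitrogens and two carbons, and the formal charges of the azimine are gone. C4 is now a stereocentre, drawn with one configuration, with N3, C7, selenium and hydrogen as its four substituents, and C7 is a ring methylene bonded to N1. N3 and N1 each now bear three single bonds. Both barriers count from the separated molecules, at B3LYP-D3(BJ)/def2-SVP, with geometries and harmonic frequencies of that level, as ideal gases at 298.15 K and 1 atm each; in this class two molecules meet at the saddle point. This step's numbers are for its endo transition state. A free energy of activation holds more than the electronic barrier: the changes in zero-point energy and thermal enthalpy, and the entropy change times minus the temperature. This step's barrier goes from 4.6 kcal/mol in electronic energy to 20.7 kcal/mol in free energy: by +16.1 kcal/mol. The entropy term alone comes to +15.1 kcal/mol: at the saddle point two molecules move as one unit, and free motion has turned into vibration. +15.4 kcal/mol is the median correction over 198 of the class's steps, and +14.1 kcal/mol to +16.4 kcal/mol holds four in five of them; the step told here lies inside that range. On a further step of the class add 15.4 kcal/mol to the electronic barrier and keep a margin of 1.3 kcal/mol: that held in at least four of five counted steps. Checked on this step itself: 20.0 kcal/mol from the rule, 20.7 kcal/mol from the calculation, a distance of 0.7 kcal/mol, inside the margin. This step's electronic barrier is better taken from ωB97M-V/def2-TZVP, which on the same geometries gives 13.8 kcal/mol.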